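`O=[C:1]1[C@@H:7]2C[C@H](c3ncco3)[C@@H:6]([CH:3]=[CH:4]2)[O:5]1`

The bonds to break are C7-C1 and C6-O5 in `O=[C:1]1[C@@H:7]2C[C@H](c3ncco3)[C@@H:6]([CH:3]=[CH:4]2)[O:5]1>>O=[C:1]=[O:5].c1coc([C@H]2C[CH:7]=[CH:4][CH:3]=[CH:6]2)n1`. The step drawn here, read from left to right, is a retro-Diels-Alder loss of carbon dioxide from the bicyclic adduct of a 2-pyrone and an alkene. On the left, C1 is the carbonyl carbon of a lactone bridge, bonded to C7 and to O5, and O5 is also bonded to C6. With both bonds gone, C1 and its two oxygens leave as carbon dioxide, and O5-C1 rises to a double bond. In the ring left behind, C7-C4 and C3-C6 rise to double bonds and C4-C3 drops to a single bond. That ring has six members and carries two double bonds in a row, with the oxazole ring still on the carbon next to C6. As drawn, the oxazole ring has no part in the change.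

For a chemist planning around this step, two things are open. How high is the barrier to losing carbon dioxide, and how much does that figure differ from one level of theory to the next? On which side of zero does the reaction energy lie? The saddle point and the minima on both sides were optimised at B3LYP-D3(BJ)/def2-SVP, and every other level here is a single point on those geometries. Unless the sentence names something else, read every energy as electronic energy at B3LYP-D3(BJ)/def2-SVP in the gas phase and every barrier as measured from the reactant at its lowest located minimum.

Start with the change of basis set: going from B3LYP-D3(BJ)/def2-SVP to B3LYP-D3(BJ)/6-31G(d)//B3LYP-D3(BJ)/def2-SVP, in electronic energy in the gas phase, moves the barrier, counted from the reactant at its lowest located minimum, by 0.4 kcal/mol: the two values count as about the same. Then comes the change of functional, on the same basis set: going from B3LYP-D3(BJ)/def2-SVP to PBE0-D3(BJ)/def2-SVP//B3LYP-D3(BJ)/def2-SVP, in electronic energy in the gas phase, raises the barrier, counted from the reactant at its lowest located minimum, by 5.3 kcal/mol.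

Now the barriers themselves, in the same order. The lactone faces a barrier that comes to 32.9 kcal/mol in electronic energy above the reactant at its lowest located minimum at B3LYP-D3(BJ)/def2-SVP in the gas phase. With the other basis set, the lactone faces a barrier that comes to 32.5 kcal/mol in electronic energy above the reactant at its lowest located minimum at B3LYP-D3(BJ)/6-31G(d)//B3LYP-D3(BJ)/def2-SVP in the gas phase. With the other functional, the step has a barrier that comes to 38.2 kcal/mol in electronic energy above the reactant at its lowest located minimum at PBE0-D3(BJ)/def2-SVP//B3LYP-D3(BJ)/def2-SVP in the gas phase.

The last question concerns the two ends of the step, with carbon dioxide and the diene apart from each other. The lactone and its two products are separated by a reaction energy that comes to -2.7 kcal/mol in electronic energy between the separate, relaxed molecules of the two sides at B3LYP-D3(BJ)/def2-SVP in the gas phase. The other basis set brings a reaction energy that comes to -1.3 kcal/mol in electronic energy between the separate, relaxed molecules of the two sides at B3LYP-D3(BJ)/6-31G(d)//B3LYP-D3(BJ)/def2-SVP in the gas phase. The other functional brings a reaction energy that comes to 4.4 kcal/mol in electronic energy between the separate, relaxed molecules of the two sides at PBE0-D3(BJ)/def2-SVP//B3LYP-D3(BJ)/def2-SVP in the gas phase.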